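A forecaster working from the structures alone could see the atoms, the bonds that change, the level and the medium; no number from the calculation was in view. The reaction as drawn is `[CH2:1]=[N+:8]=[N-:7].CN(C)C(=O)[CH:3]=[C:9](C)C>>CN(C)C(=O)[C@H:3]1[N:7]=[N:8][CH2:1][C:9]1(C)C`. The step drawn here, read from left to right, is a 1,3-dipolar cycloaddition of a diazo compound to an alkene. Partner A is `[CH2:1]=[N+:8]=[N-:7]`, which bears C1, N7 and N8, and partner B is `C[C:9](C)=[CH:3]C(=O)N(C)C`, which bears C3 and C9. C3 carries the dimethylamide group and C9 carries two methyl groups. Two bonds form, C1-C9 and N7-C3, and the product holds a ring of five atoms: C3, N7, N8, C1 and C9. C9-C3 drops to a single bond, as does C1-N8.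

The forecaster reasoned that the amide would be a weak activating group, with the dimethylamino nitrogen pushing electron density back into the carbonyl. It pictured an alkene that would be only modestly electron-poor. The two methyl groups on C9 were expected to raise the energy of the alkene's empty orbital and to impede the approach of C1. The forecaster concluded that the step would be sluggish, and that the entropy penalty of bringing two molecules together would add to the barrier. The forecaster argued that C1-C9 would lag at the encumbered carbon and would be the longer forming bond. N7-C3 was expected to be somewhat more advanced. The forecaster judged that both distances would be long and the alkene only modestly distorted, and that the transition state would be early.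

The calculation locates a saddle point with a single imaginary frequency of 441i cm-1, and along the path the bonds change in one stage. The reacting atoms form a ring of five atoms there. The optimised structure has a C1-C9 distance of 2.12 Å at the transition state. The forecast of 2.42 Å for C1-C9 turned out 0.30 Å too long. For the bond to the terminal nitrogen, the same structure has an N7-C3 distance of 2.47 Å, and the forecast of 2.22 Å for N7-C3 turned out 0.25 Å too short. In the closed ring these two bonds stand as a C1-C9 distance of 1.54 Å at the product end of the path and an N7-C3 distance of 1.51 Å.

How far have the bonds come? Bond orders are Wiberg bond orders in the IAO basis and charges are IAO charges, at B3LYP-D3(BJ)/def2-SVP. The two new bonds appear as C1-C9 with a bond order of 0.41 at the transition state and N7-C3 with a bond order of 0.23. The bonds carried over from the reactants show C1-N8 with a bond order of 1.27, C9-C3 with a bond order of 1.45 and N8-N7 with a bond order of 2.33. Expressed as progress, C1-C9 has made 42% of its change in bond order, and N7-C3 has made 24% of its change in bond order. On average the two forming bonds stand at 33% of their change in bond order, with a synchronicity of 0.73 at the transition state. On the position of the saddle point, the blind forecast that the transition state would be early holds: the saddle point is early. Electron flow between the molecules is visible as well: partner A has given up 0.15 e of charge at the transition state, and partner B has taken up 0.15 e of charge at the transition state.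

The energies come next, and the level is ωB97M-V/def2-TZVP//B3LYP-D3(BJ)/def2-SVP in the gas phase, the energies are given in free energy (low modes after Grimme, 1 M) and a barrier is counted from the separated molecules, unless something else is named. For the frontier orbitals of the two molecules, the gap from the HOMO of partner A to the LUMO of partner B at B3LYP-D3(BJ)/def2-SVP, 5.4 eV, is larger than the gap from the HOMO of partner B to the LUMO of partner A at B3LYP-D3(BJ)/def2-SVP, 5.0 eV. Splitting the climb into its parts, the 17.1 kcal/mol of electronic energy to distort partner A, the 12.5 kcal/mol of electronic energy to distort partner B and the electronic interaction energy of -18.6 kcal/mol between them add up to the barrier of 11.0 kcal/mol in electronic energy above the separated molecules at B3LYP-D3(BJ)/def2-SVP in the gas phase. Between the two sides of the equation the calculation has a -16.6 kcal/mol reaction energy at ωB97M-V/def2-TZVP//B3LYP-D3(BJ)/def2-SVP in the gas phase, in free energy (low modes after Grimme, 1 M), between the separate, relaxed molecules of the two sides. For the free-energy barrier itself, on the geometries optimised at B3LYP-D3(BJ)/def2-SVP, the saddle point's and those of the minima on both sides, the barrier in free energy (low modes after Grimme, 1 M) above the separated molecules in the gas phase comes to 23.8 kcal/mol at B3LYP-D3(BJ)/def2-SVP, 30.8 kcal/mol at B3LYP/6-31G(d), 24.8 kcal/mol at M06-2X/6-31G(d), 27.3 kcal/mol at ωB97X-D/6-311+G(d,p) and 27.2 kcal/mol at ωB97M-V/def2-TZVP. The blind forecast of 27.0 kcal/mol for the barrier in free energy (low modes after Grimme, 1 M) above the separated molecules at ωB97M-V/def2-TZVP//B3LYP-D3(BJ)/def2-SVP in the gas phase turned out 0.2 kcal/mol too low, which counts as a hit.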